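The methyl member: `C/[CH:10]=[CH:1]\C.C[C:6](=[O:4])[O:7][OH:8]>>C[C@@H:10]1[C@H:1](C)[O:8]1.C[C:6]([OH:4])=[O:7]`

The 4-nitrophenyl member: `C/[CH:10]=[CH:1]\C.O=[N+]([O-])c1ccc([C:6](=[O:4])[O:7][OH:8])cc1>>C[C@@H:10]1[C@H:1](C)[O:8]1.O=[N+]([O-])c1ccc([C:6]([OH:4])=[O:7])cc1`

The two reactions shown share their class: either one, taken from left to right as drawn, is an epoxidation of an alkene by a peracid (the Prilezhaev reaction).

Same in both: the alkene on the left-hand side and the epoxide on the right-hand side. The alkene is a four-carbon chain with the double bond C10-C1 in the middle, and each of those two carbons bears one methyl group and one hydrogen. The epoxide is a three-membered ring of C10, C1 and O8. The other left-hand molecule is the peracid: C6 carries a doubly bonded O4 and a singly bonded O7, and O7 is bonded to O8, which carries H8. The other right-hand molecule is the carboxylic acid built on C6, O4 and O7.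

Bond changes, identical for both members: C10-O8, C1-O8 and H8-O4 are new on the right-hand side, while O8-H8 and O8-O7 are gone. C10-C1 drops to a single bond, C6-O4 drops to a single bond, and O7-C6 rises to a double bond.

One group is changed from member to member, the group on C6: a methyl group in the methyl member, a 4-nitrophenyl group in the 4-nitrophenyl member. It is bonded directly to C6 on both sides, in the peracid on the left and in the acid on the right, and C6 is itself an atom whose bonds change. On the ring of the 4-nitrophenyl group, the nitro group stands on the carbon opposite the point of attachment, further off from the changing bonds.

Which member has the lower, that is the more negative, reaction energy is said only for differences above 1.0 kcal/mol; reactants and products keep the structures optimised at B3LYP-D3(BJ)/def2-SVP, at whichever level their energy is computed; a reaction energy is, for both members, the difference between the separate, relaxed molecules of the two sides, left-hand side subtracted from right-hand side; what is compared throughout is the electronic reaction energy in the gas phase.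

The methyl member's reaction energy at B3LYP-D3(BJ)/def2-SVP amounts to -49.9 kcal/mol, the 4-nitrophenyl member's to -51.6 kcal/mol; the two differ by 1.7 kcal/mol, with the 4-nitrophenyl member the lower.

For the reaction energy at ωB97M-V/def2-TZVP the calculation returns -52.1 kcal/mol for the methyl member and -53.7 kcal/mol for the 4-nitrophenyl member: a difference of 1.6 kcal/mol, and the 4-nitrophenyl member lies lower.

The 4-nitrophenyl member's reaction energy less the methyl member's equals the energy of an exchange on paper, in which the 4-nitrophenyl member's reaction runs forwards and the methyl member's backwards.

As the level changes, the methyl member's reaction energy shifts by -2.2 kcal/mol, the 4-nitrophenyl member's by -2.1 kcal/mol; with its sign, the difference is -1.7 kcal/mol before and -1.6 kcal/mol after the change, 0.1 kcal/mol apart.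

In this class, where 756 pairs of 492 reactions are counted, a pair's difference changes by a median of 0.2 kcal/mol, against 1.8 kcal/mol for a reaction energy alone, both as sizes; in eight pairs out of ten the change is 0.5 kcal/mol or less; a lower member is named at B3LYP-D3(BJ)/def2-SVP in 418 pairs; at ωB97M-V/def2-TZVP that member stays lower in 390, gives way in none, and the call is too close in 28; this pair is one of the pairs counted for the class.

Looking ahead to the next pair of this class, the difference at B3LYP-D3(BJ)/def2-SVP serves as the estimate at ωB97M-V/def2-TZVP, to within 0.5 kcal/mol eight times out of ten; the lower member stays the lower in 390 of 418 pairs that can be ranked; one reaction energy alone shifts by 1.8 kcal/mol in the median, at least double the 0.2 kcal/mol of a difference; whether either level is right in itself, these counts do not say.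

This pair: a change of 0.1 kcal/mol in the difference, within the 0.5 kcal/mol that covers eight pairs in ten; at B3LYP-D3(BJ)/def2-SVP as at ωB97M-V/def2-TZVP, the lower reaction energy belongs to the 4-nitrophenyl member.

How often such an estimate holds was counted on some computed cases of the class; for further cases it may hold less often.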